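I start with what is drawn. One diene is `[CH2:7]=[CH:1][C:5](=[CH2:3])Br`, the other `[CH2:7]=[CH:1][C:5](=[CH2:3])C`. I call them the bromo member and the methyl member. Both meet the same partner, `[CH2:2]=[C:6]1CC(=O)OC1=O`, a five-membered ring with two carbonyl groups and an exocyclic methylene. On the diene, C3 and C7 are the methylene ends, and C1 and C5 are the inner carbons. On the partner, C2 is the methylene end and C6 is the ring carbon that holds it. Two bonds form: C7-C2 and C3-C6. C1-C5 rises to a double bond. C7-C1 and C5-C3 drop to single bonds, and so does C2-C6. The reacting atoms make a ring of six atoms, endo in both members.

The one change sits on C5: bromine in one member, a methyl group in the other. C5 itself takes on no new bond. It stands next to C3, which does.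

From the structures one would expect the methyl group to feed the diene with electron density. That should lift the diene's filled frontier orbital and shrink its gap to the partner's empty orbital. The forecaster reasoned that bromine would pull two ways. Its lone pairs could give density to the diene, but its inductive pull would take density from the end carbons. Bromine might also bring some attraction to the partner's ring, along with repulsion from the groups on C6. The forecaster judged that such attraction would offset only part of the electronic disadvantage. The forecaster concluded that the methyl member would have the lower barrier and gave a figure for the gap.

What follows is electronic energy at ωB97M-V/def2-TZVP on geometries from B3LYP-D3(BJ)/def2-SVP in the gas phase wherever nothing else is named, with each barrier counted from the separated molecules. On the direction, the blind forecast that the methyl member would have the lower barrier holds: the barrier in electronic energy above the separated molecules at ωB97M-V/def2-TZVP//B3LYP-D3(BJ)/def2-SVP in the gas phase for the bromo member, 18.0 kcal/mol, is higher than that for the methyl member, 16.2 kcal/mol. Then the size. The blind forecast of 1.5 kcal/mol for the gap by which the methyl member would lie below the other, both barriers taken in electronic energy above the separated molecules at ωB97M-V/def2-TZVP//B3LYP-D3(BJ)/def2-SVP in the gas phase, came out 0.3 kcal/mol too small, which counts as a hit. Going from one member to the other, the barrier in electronic energy above the separated molecules at ωB97M-V/def2-TZVP//B3LYP-D3(BJ)/def2-SVP in the gas phase of the bromo member lies 1.8 kcal/mol above that of the methyl member.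

Now I look inside each transition state. By bond order is meant the Wiberg bond order in the IAO basis, by charge the IAO charge, at B3LYP-D3(BJ)/def2-SVP.

I take C3-C6 now. C3 is the neighbour of C5. The optimised structures have C3-C6 measuring 2.52 Å at the transition state of the methyl member and C3-C6 measuring 2.49 Å at the transition state of the bromo member.

Now the length of C7-C2 at the other end of the diene, and the charges on the four carbons that take on new bonds. The two members are about the same in the C7-C2 distance, the charge on C7, the charge on C3, the charge on C2 and the charge on C6, all at the transition state.

How evenly do the two new bonds grow? C7-C2 is further along than C3-C6 at the transition state of the methyl member, and at the transition state of the bromo member, C7-C2 is further along than C3-C6.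

Where on the path does the saddle point sit? The transition state is early in both members.

I go on to where the step ends. The reaction energy in electronic energy between the separate, relaxed molecules of the two sides at ωB97M-V/def2-TZVP//B3LYP-D3(BJ)/def2-SVP in the gas phase for the methyl member, -48.5 kcal/mol, and that for the bromo member, -48.5 kcal/mol, are about the same.

One more pair of barriers remains. The barrier in electronic energy above the separated molecules at B3LYP-D3(BJ)/def2-SVP in the gas phase for the bromo member, 10.8 kcal/mol, is higher than that for the methyl member, 8.5 kcal/mol.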